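What does nitrous oxide do to this cyclopropyl imide, and how high is the barrier on the way?

Start with what sits at the reacting atoms in the drawing: `[N-:9]=[N+:4]=[O:2].O=C1N(C2CC2)C(=O)[CH:3]=[CH:6]1>>O=C1N(C2CC2)C(=O)[C@H:3]2[N:9]=[N:4][O:2][C@@H:6]12`. As drawn, from left to right, this step is a 1,3-dipolar cycloaddition of nitrous oxide to an alkene.

The alkene, `O=C1[CH:6]=[CH:3]C(=O)N1C1CC1`, has a ring of five atoms: the ring nitrogen, two carbonyl carbons, and C3 and C6, which are joined by the double bond. C3 and C6 each bear one hydrogen and one carbonyl carbon, and the two carbonyl carbons flank the ring nitrogen. That nitrogen carries the cyclopropyl group, and neither C3 nor C6 is bonded to it.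

The other molecule, `[N-:9]=[N+:4]=[O:2]`, is a chain of three atoms with N9 at one end, N4 in the middle and O2 at the other end. N9 has the formal negative charge, N4 has the formal positive charge, and O2 is formally neutral and doubly bonded to N4. The chain carries no further groups.

Two bonds form: O2-C6 and N9-C3. The two ends of the chain are thereby attached to the two ends of the alkene. O2-N4 drops to a single bond, and C6-C3 drops to a single bond. N9-N4 is drawn double on both sides. At the saddle point the reacting atoms O2, N4, N9, C3 and C6 form a ring of five atoms.

What is new in the product, `O=C1[C@H:3]2[N:9]=[N:4][O:2][C@H:6]2C(=O)N1C1CC1`, is a second five-membered ring, which shares the C3-C6 bond with the imide ring. C3 now bears N9, C6 now bears O2, each keeps its hydrogen and its carbonyl carbon, and the formal charges are gone.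

Counted from the separated molecules; in this class two molecules meet at the saddle point; all at B3LYP-D3(BJ)/def2-SVP, geometries and harmonic frequencies too, as ideal gases at 298.15 K and 1 atm each. The Gibbs free energy of activation is the electronic barrier plus the changes in zero-point energy and thermal enthalpy, plus the entropy term, which is minus the temperature times the change in entropy. The barrier goes from 24.3 kcal/mol in electronic energy to 36.1 kcal/mol in free energy: by +11.8 kcal/mol. By itself the entropy term is +11.8 kcal/mol: two molecules that moved freely are one unit at the saddle point, and that motion is now vibration. 76 reactions of the class are counted: their median correction is +12.0 kcal/mol, and four of five run from +11.7 kcal/mol to +12.3 kcal/mol; here it lies inside that range. Adding 12.0 kcal/mol to the electronic barrier of each of these reactions gave the one in free energy to within 0.3 kcal/mol in at least four cases in five: the margin to keep. 24.3 kcal/mol plus 12.0 kcal/mol makes 36.3 kcal/mol; computed: 36.1 kcal/mol; the gap, 0.2 kcal/mol, lies inside the margin.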